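We start with what stays the same. In both reactions the same alkyne, `C#COC`, meets a six-membered lactone ring, and the same atoms react. We write the phenyl reaction on the board with its labels: `O=c1o[cH:7][cH:4][c:9](-c2ccccc2)[cH:6]1.CO[C:8]#[CH:5]>>CO[C:8]1=[CH:5][C@@H:6]2C(=O)O[C@H:7]1[CH:4]=[C:9]2c1ccccc1`. C5 and C8 are the two alkyne carbons, and the methoxy group sits on C8. C6 and C7 are the ring carbons that take them up: C6-C5 forms, and C7-C8 forms. In the ring, C9-C4 rises to a double bond and C6-C9 and C4-C7 drop to single bonds, while in the alkyne C5-C8 drops from a triple to a double bond.

One thing differs, the group on C9. In `O=c1[cH:6][c:9](-c2ccccc2)[cH:4][cH:7]o1` it is a phenyl group, and in `O=c1[cH:6][c:9](C(F)(F)F)[cH:4][cH:7]o1` it is a trifluoromethyl group. Where does that group stand relative to the reacting atoms? C9 takes on no new partner. It is bonded directly to C6, one end of a new bond, and C4 lies between C9 and C7, the end of the other.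

What does the swap do to the barrier? Does it touch one new bond and leave the other alone? And where does each reaction end?

Before any number, we agree that energies are given in electronic energy at ωB97M-V/def2-TZVP//B3LYP-D3(BJ)/def2-SVP in the gas phase, unless something else is named, and a barrier is counted from the separated molecules. With that on the board, we find that going from the trifluoromethyl member to the phenyl member raises the barrier in electronic energy above the separated molecules at ωB97M-V/def2-TZVP//B3LYP-D3(BJ)/def2-SVP in the gas phase by 1.4 kcal/mol, from 20.4 kcal/mol to 21.8 kcal/mol.

Now we look at each transition state, one member at a time. For what comes next, by bond order is meant the Wiberg bond order in the IAO basis, by charge the IAO charge, at B3LYP-D3(BJ)/def2-SVP. C6 is the neighbour of C9. The bond to ask about is therefore C6-C5, and beside it C7-C8. How long are they in the phenyl member? In the calculation, C6-C5 at the transition state of the phenyl member, 2.30 Å, is longer than C7-C8, 2.20 Å. Which of them has come further? At the transition state of the phenyl member, C7-C8 and C6-C5 are about equally far along.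

We put the same two questions to the trifluoromethyl member. Here C7-C8 at the transition state of the trifluoromethyl member, 2.21 Å, is shorter than C6-C5, 2.31 Å. As for progress, C7-C8 and C6-C5 are about equally far along at the transition state of the trifluoromethyl member.

We set the two structures side by side, with the four reacting carbons in view: the two members are about the same in the C6-C5 distance, the C7-C8 distance, the charge on C6, the charge on C7, the charge on C5 and the charge on C8, all at the transition state. And where on the path does the saddle point sit? The transition state is early in both members.

Now the products: the reaction energy in electronic energy between the separate, relaxed molecules of the two sides at ωB97M-V/def2-TZVP//B3LYP-D3(BJ)/def2-SVP in the gas phase for the trifluoromethyl member, -51.7 kcal/mol, is lower than that for the phenyl member, -49.7 kcal/mol.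

Last on the board, a second pair of barriers: the barrier in electronic energy above the separated molecules at B3LYP-D3(BJ)/def2-SVP in the gas phase for the trifluoromethyl member, 16.6 kcal/mol, is lower than that for the phenyl member, 17.9 kcal/mol.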